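`C1C[C:8](=[CH2:6])[C:3]1=[CH2:7].N#C[C:4]#[CH:9]`

Six atoms make up the ring in which the bonds change at the saddle point: C6, C8, C3, C7, C9 and C4, in the step `C1C[C:8](=[CH2:6])[C:3]1=[CH2:7].N#C[C:4]#[CH:9]>>N#C[C:4]1=[CH:9][CH2:7][C:3]2=[C:8](CC2)[CH2:6]1`. What can be read from the drawing alone? In the left-hand molecule, C3 and C8 are neighbours in a four-membered ring, and each carries a methylene end: C7 on C3, C6 on C8. In the other molecule, C4 bears the cyano group and is joined to C9 by a triple bond. On the product side, C7-C9 forms and C6-C4 forms. C3-C8 rises to a double bond, while C7-C3 and C8-C6 each drop to a single bond. C9-C4 goes from a triple to a double bond. The product keeps the four-membered ring and holds a new six-membered ring. The step drawn here, read from left to right, is a Diels-Alder reaction with an alkyne as the dienophile.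

What has to be known before any barrier is quoted? Its level, to begin with. The saddle point and the minima on both sides were optimised at B3LYP-D3(BJ)/def2-SVP, and every remaining level is a single point on those geometries. How high is the barrier at each level, and how far does each value stand from the one at the geometry's own level? Energies are given in electronic energy at B3LYP-D3(BJ)/def2-SVP in the gas phase and a barrier is counted from the separated molecules, unless something else is named. The geometry's own level yields a 12.1 kcal/mol barrier at B3LYP-D3(BJ)/def2-SVP in the gas phase, in electronic energy, above the separated molecules.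

What stands in its place when only the basis set is exchanged? The calculation gives a 10.8 kcal/mol barrier at B3LYP-D3(BJ)/6-31G(d)//B3LYP-D3(BJ)/def2-SVP in the gas phase, in electronic energy, above the separated molecules. Now a different functional on the original basis set: this single point comes to a 10.1 kcal/mol barrier at PBE0-D3(BJ)/def2-SVP//B3LYP-D3(BJ)/def2-SVP in the gas phase, in electronic energy, above the separated molecules. A third functional on that basis set brings a 16.6 kcal/mol barrier at ωB97X-D/def2-SVP//B3LYP-D3(BJ)/def2-SVP in the gas phase, in electronic energy, above the separated molecules. Two single points remain, and they share a functional. The first of them returns a 16.7 kcal/mol barrier at M06-2X/6-311+G(d,p)//B3LYP-D3(BJ)/def2-SVP in the gas phase, in electronic energy, above the separated molecules. The second returns a 17.7 kcal/mol barrier at M06-2X/def2-TZVP//B3LYP-D3(BJ)/def2-SVP in the gas phase, in electronic energy, above the separated molecules.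

What does each level give for the whole step, from the separate molecules to the product? The geometry's own level has a reaction energy of -65.4 kcal/mol at B3LYP-D3(BJ)/def2-SVP in the gas phase, in electronic energy, between the separate, relaxed molecules of the two sides. The exchanged basis set brings a reaction energy of -66.4 kcal/mol at B3LYP-D3(BJ)/6-31G(d)//B3LYP-D3(BJ)/def2-SVP in the gas phase, in electronic energy, between the separate, relaxed molecules of the two sides. The second functional gives a reaction energy of -77.0 kcal/mol at PBE0-D3(BJ)/def2-SVP//B3LYP-D3(BJ)/def2-SVP in the gas phase, in electronic energy, between the separate, relaxed molecules of the two sides. The third yields a reaction energy of -72.8 kcal/mol at ωB97X-D/def2-SVP//B3LYP-D3(BJ)/def2-SVP in the gas phase, in electronic energy, between the separate, relaxed molecules of the two sides. The remaining pair opens with a reaction energy of -65.1 kcal/mol at M06-2X/6-311+G(d,p)//B3LYP-D3(BJ)/def2-SVP in the gas phase, in electronic energy, between the separate, relaxed molecules of the two sides. It closes with a reaction energy of -64.3 kcal/mol at M06-2X/def2-TZVP//B3LYP-D3(BJ)/def2-SVP in the gas phase, in electronic energy, between the separate, relaxed molecules of the two sides.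

That leaves the question of distance, barrier by barrier, in the same order of levels. To start with the basis set, going from B3LYP-D3(BJ)/def2-SVP to B3LYP-D3(BJ)/6-31G(d)//B3LYP-D3(BJ)/def2-SVP, in electronic energy in the gas phase, lowers the barrier, counted from the separated molecules, by 1.3 kcal/mol. Next in the order, going from B3LYP-D3(BJ)/def2-SVP to PBE0-D3(BJ)/def2-SVP//B3LYP-D3(BJ)/def2-SVP, in electronic energy in the gas phase, lowers the barrier, counted from the separated molecules, by 2.0 kcal/mol. Then going from B3LYP-D3(BJ)/def2-SVP to ωB97X-D/def2-SVP//B3LYP-D3(BJ)/def2-SVP, in electronic energy in the gas phase, raises the barrier, counted from the separated molecules, by 4.5 kcal/mol. Of the remaining pair, going from B3LYP-D3(BJ)/def2-SVP to M06-2X/6-311+G(d,p)//B3LYP-D3(BJ)/def2-SVP, in electronic energy in the gas phase, raises the barrier, counted from the separated molecules, by 4.6 kcal/mol. Finally, going from B3LYP-D3(BJ)/def2-SVP to M06-2X/def2-TZVP//B3LYP-D3(BJ)/def2-SVP, in electronic energy in the gas phase, raises the barrier, counted from the separated molecules, by 5.6 kcal/mol.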